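`[CH2:2]=[NH+:7][CH2-:3].C[C:4](C)=[CH:6]OC(F)(F)F>>C[C:4]1(C)[CH2:2][NH:7][CH2:3][C@@H:6]1OC(F)(F)F`

`[CH2:2]=[NH+:7][CH2-:3].C[C:4](C)=[CH:6]C(F)(F)F>>C[C:4]1(C)[CH2:2][NH:7][CH2:3][C@@H:6]1C(F)(F)F`

One class holds both reactions shown: taken from left to right as drawn, either one is a 1,3-dipolar cycloaddition of an azomethine ylide to an alkene.

The single change: C6 carries a trifluoromethoxy group in the trifluoromethoxy member, bonded through its oxygen, and a trifluoromethyl group in the trifluoromethyl member, bonded through its carbon. Left-hand side of each reaction: two separate molecules. One is the azomethine ylide, the same in both members: a chain of C2, N7 and C3 with a double bond C2-N7, a formal positive charge on N7 and a formal negative charge on C3. The other is the alkene, with a double bond C4-C6, two methyl groups on C4, and one hydrogen plus the varied group on C6. Right-hand side: one molecule, a saturated ring of five atoms, C2, N7, C3, C6 and C4. For both members, the right-hand side has two bonds that the left-hand side lacks: C2-C4 and C3-C6, both new. C2-N7 drops to a single bond, C4-C6 drops to a single bond, and the formal charges on N7 and C3 are gone. On both sides of each reaction the varied group is bonded directly to C6, an atom whose bonds change; in the ring, C6 stands between C3 and C4.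

One definition serves both members: right-hand side less left-hand side, taken between the separate, relaxed molecules of the two sides; which member has the lower, that is the more negative, reaction energy is said only for differences above 1.0 kcal/mol; the structures of reactants and products were optimised once, at B3LYP-D3(BJ)/def2-SVP, and their harmonic frequencies come from that level too; the level B3LYP-D3(BJ)/def2-SVP and the gas phase are common to the four reaction energies; zero-point correction means adding, for each molecule, the energy that its harmonic vibrations keep at absolute zero.

In electronic energy the reaction energy of the trifluoromethoxy member is -64.9 kcal/mol and that of the trifluoromethyl member -66.8 kcal/mol, so that the trifluoromethyl member lies 1.9 kcal/mol lower.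

Taken in the zero-point-corrected energy, the reaction energy is -58.6 kcal/mol in the trifluoromethoxy member's case and -60.2 kcal/mol in the trifluoromethyl member's: a difference of 1.6 kcal/mol, and the trifluoromethyl member lies lower.

The trifluoromethyl member's reaction energy less the trifluoromethoxy member's equals the energy of an exchange on paper, in which the trifluoromethyl member's reaction runs forwards and the trifluoromethoxy member's backwards.

Between electronic energy and the zero-point-corrected energy the shifts in reaction energy are +6.3 kcal/mol for the trifluoromethoxy member, +6.6 kcal/mol for the trifluoromethyl member; with its sign, the difference is -1.9 kcal/mol before and -1.6 kcal/mol after the change, 0.3 kcal/mol apart.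

From 354 reactions of this class 381 pairs were formed and counted: signs aside, the median is 5.2 kcal/mol for a reaction energy's shift and 0.3 kcal/mol for a difference's change, and 0.6 kcal/mol bounds the change in eight pairs out of ten; 298 pairs can be ranked in electronic energy, and in the zero-point-corrected energy the ranking is unchanged in 289, reversed in none and lost, as too close, in 9; this pair was itself counted.

If the pair is a new one of this class, take the difference as it stands in electronic energy and use that value in the zero-point-corrected energy: eight pairs out of ten stay within 0.6 kcal/mol; in 289 of the 298 ranked pairs the lower member stays the same; single reaction energies are shifted at least twice as much, 5.2 kcal/mol against 0.3 kcal/mol in the median; the counts compare one setting with the other and give no verdict on the harmonic treatment.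

In this pair the difference changes by 0.3 kcal/mol, within the rule's 0.6 kcal/mol; the trifluoromethyl member stays the lower member, in electronic energy and in the zero-point-corrected energy.

How often such an estimate holds was counted on some computed cases of the class; for further cases it may hold less often.

With the geometries unchanged, a better level, ωB97M-V/def2-TZVP, gives electronic reaction energies of -72.9 kcal/mol for the trifluoromethoxy member and -73.4 kcal/mol for the trifluoromethyl member. By those values the two reaction energies are too close to rank. With zero-point energy, by the same corrections as above, they become -66.6 kcal/mol for the trifluoromethoxy member and -66.8 kcal/mol for the trifluoromethyl member, so there the two reaction energies are too close to rank.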